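Bonds to make and break in `C[Se@@:9](=[O:8])[CH2:4][CH2:5]c1cccc(Cl)c1>>C[Se:9][OH:8].Clc1cccc([CH:5]=[CH2:4])c1`: H5-O8 forms, H5-C5 breaks, C4-Se9 breaks. The step drawn here, read from left to right, is a selenoxide syn elimination. Left side, one molecule, `C[Se@@:9](=[O:8])[CH2:4][CH2:5]c1cccc(Cl)c1`: Se9 is drawn with a double bond to O8, and it carries a methyl group and a two-carbon chain attached through C4. Se9 has a stereo tag in the drawing, and the right side has no stereocentre. C4 is a methylene carbon. C5, the other chain carbon, carries two hydrogens, of which H5 is the one named, plus the aryl ring, a benzene ring with a chlorine meta to the chain. Right side, two molecules. The selenium product, `C[Se:9][OH:8]`, is methaneselenenic acid: the selenium-oxygen bond is now drawn single, and the former H5 sits on O8 as the hydrogen of a hydroxyl group, while Se9 has lost the chain. The other product, `[CH2:4]=[CH:5]c1cccc(Cl)c1`, is meta-chlorostyrene. C5-C4 rises to a double bond, which makes the chain the vinyl group of this alkene: C4 is its terminal methylene end, and C5 is the ring-bearing carbon with one hydrogen left. No formal charge is drawn on either side.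

Everything here is at B3LYP-D3(BJ)/def2-SVP in the gas phase, the geometries and harmonic frequencies too; throughout this class one molecule becomes two; both reaction energies are differences between the separate, relaxed molecules of the two sides, product side less reactant side. This step's reaction energy is 1.8 kcal/mol in electronic energy and -0.5 kcal/mol with zero-point energy: a correction of -2.3 kcal/mol. Every vibration keeps some energy even at absolute zero, its zero-point energy; one molecule ends as two, so some vibrations have turned into free motion, and the product side holds less zero-point energy. Across all classes, over 8,144 computed steps in which one molecule becomes two (none larger than 24 non-hydrogen atoms), the correction has a median of -3.8 kcal/mol, and four in five lie between -5.0 kcal/mol and -2.4 kcal/mol; for any such step of a class not counted here: take 3.8 kcal/mol off its electronic reaction energy; margin 1.4 kcal/mol. For the 106 steps counted in this class alone the correction has a median of -2.3 kcal/mol and spans -2.7 kcal/mol to -1.9 kcal/mol in four cases of five; the step told here stands inside that range. Knowing the class sharpens the estimate: take 2.3 kcal/mol off the electronic reaction energy of a further step to reach the one with zero-point energy, margin 0.4 kcal/mol, as far as that range reaches from the median; such a margin covers the correction alone and says nothing of how accurate either reaction energy is. On this step the coarser rule gives -2.0 kcal/mol against -0.5 kcal/mol computed: 1.5 kcal/mol apart, outside the coarser rule's margin of 1.4 kcal/mol. The class's rule on this step: 1.8 kcal/mol less 2.3 kcal/mol gives -0.5 kcal/mol, which is the computed value to the tenth; here the class's rule comes nearer.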